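`C[C:8]#[CH:6].C[BH:9]C>>C/[CH:8]=[CH:6]/[B:9](C)C`

`Fc1ccc([C:8]#[CH:6])cc1.C[BH:9]C>>C[B:9](C)/[CH:6]=[CH:8]/c1ccc(F)cc1`

The pair shown is made of two reactions of a single class: from left to right as drawn, a hydroboration of an alkyne by a free monomeric borane, boron and hydrogen adding to one side over four centres each time.

The single change between the two structures is the group on C8: a methyl group in the methyl member, a 4-fluorophenyl group in the 4-fluorophenyl member. The left-hand side of each reaction holds two molecules. One is the alkyne, with a triple bond between C6 and C8 and the varied group on C8. The other is the borane, in which B9 carries two methyl groups and H9. The right-hand side of each reaction holds one molecule. It has two bonds that the left-hand side lacks, C6-B9 and C8-H9, and the B9-H9 bond is gone; C6-C8 is drawn there as a double bond. The varied group stands directly on C8, one of the atoms whose bonds change, on both sides of each reaction. On the right-hand side the drawing places it across the C6-C8 double bond from B9. In the 4-fluorophenyl member a ring carbon is the atom bonded to C8, and the fluorine stands further off, on the ring carbon opposite that one.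

Structures are not part of the comparison: reactants and products are the gas-phase ones in both media; reaction energies are ranked with their signs, the more negative being the lower, and not ranked at 1.0 kcal/mol or less apart; both reaction energies are defined alike: the difference between the separate, relaxed molecules of the two sides, with the left-hand side subtracted; the level B3LYP-D3(BJ)/def2-SVP and electronic energy are common to the four reaction energies. In the gas phase, -53.4 kcal/mol is computed as the reaction energy of the methyl member, -55.8 kcal/mol as that of the 4-fluorophenyl member; the two differ by 2.4 kcal/mol, with the 4-fluorophenyl member the lower. The methyl member has a reaction energy of -52.1 kcal/mol in a conductor-like polarizable continuum model of toluene, the 4-fluorophenyl member one of -54.9 kcal/mol: a difference of 2.8 kcal/mol, and the 4-fluorophenyl member lies lower. Subtracting the methyl member's reaction energy from the 4-fluorophenyl member's gives the energy of a formal exchange: the 4-fluorophenyl member's reaction forwards, the methyl member's backwards. The step from the gas phase to the conductor-like model of toluene changes the reaction energy of the methyl member by +1.3 kcal/mol and that of the 4-fluorophenyl member by +0.9 kcal/mol; with its sign, the difference is -2.4 kcal/mol before and -2.8 kcal/mol after the change, 0.4 kcal/mol apart. From 50 reactions of this class 75 pairs were formed and counted: one reaction energy shifts by 1.1 kcal/mol and a pair's difference by 0.2 kcal/mol (median sizes); in eight pairs out of ten the difference changes by 0.2 kcal/mol at most; ranking is possible in the gas phase for 50 pairs: in the conductor-like model of toluene the ranking comes out the same in 49, opposite in none, too close to call in 1; this pair is part of that count. On a further pair from this class, the difference in the gas phase serves as the estimate in the conductor-like model of toluene, to within 0.2 kcal/mol eight times out of ten; the ranking is kept in 49 of 50 ranked pairs; single reaction energies are shifted at least twice as much, 1.1 kcal/mol against 0.2 kcal/mol in the median; the 0.2 kcal/mol reflects how the differences scatter, not how accurate the continuum model is. The rule, applied to this pair, misses by 0.4 kcal/mol, outside the 0.2 kcal/mol allowed; and the 4-fluorophenyl member keeps the lower reaction energy from the gas phase to the conductor-like model of toluene.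

How often such an estimate holds was counted on some computed cases of the class; for further cases it may hold less often.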